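What does this step build, and from which atoms?

Look at the groups on the reacting atoms in `[CH2:7]=[NH+:4][CH2-:8].C[C:2](C(F)F)=[CH2:9]>>C[C@:2]1(C(F)F)[CH2:8][NH:4][CH2:7][CH2:9]1`. In the alkene, C2 carries a methyl group and a difluoromethyl group, and C9 is a methylene end. In the other reactant, N4 stands between two methylene carbons: it bears a hydrogen and the positive formal charge, has a double bond to C7 and a single bond to C8, and C8 bears the negative formal charge. The step drawn here, read from left to right, is a 1,3-dipolar cycloaddition of an azomethine ylide to an alkene. Two bonds form: C7-C9 and C8-C2. Of the drawn double bonds, C7-N4 drops to a single bond and C9-C2 drops to a single bond. The product is a saturated ring of five atoms, running C2, C8, N4, C7, C9, with N4 a neutral nitrogen bearing one hydrogen. C2 now bears four carbons: the methyl carbon, the difluoromethyl carbon, C8 and C9.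

The energies are electronic, in the gas phase; each reaction energy is taken between the separate, relaxed molecules of the two sides; the two levels differ in how the energy is computed, not in the structures: the geometries are those of B3LYP-D3(BJ)/def2-SVP. From M06-2X/def2-TZVP to ωB97M-V/def2-TZVP this step's reaction energy goes from -71.5 kcal/mol to -74.5 kcal/mol: the reaction energy shifts by -3.0 kcal/mol. Among the 449 steps counted for this class, the shift has its median at -4.5 kcal/mol; -5.3 kcal/mol to -3.6 kcal/mol holds eight of ten; this step, one of those counted, lies over that span. For a further step of this class, the estimate of the reaction energy at ωB97M-V/def2-TZVP is the value at M06-2X/def2-TZVP less 4.5 kcal/mol; 0.9 kcal/mol is the margin (how far that span reaches from its median); such a margin covers the move from one level to the other and says nothing of the error left at the second. This step by the rule: -71.5 kcal/mol less 4.5 kcal/mol comes to -76.0 kcal/mol; the calculation at ωB97M-V/def2-TZVP has -74.5 kcal/mol; the two values lie 1.5 kcal/mol apart, outside the margin.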